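In `CC(C)[C:1](=[CH2:8])[N-:3][N+:6]#[C:5]C>>CC(C)[C:1]1=[N:3][N:6]=[C:5](C)[CH2:8]1`, the one bond to be made is C5-C8, and the bonds to be altered are N3-C1, C5-N6 and C1-C8, while every link of the chain stays in place.

As drawn, from left to right, this step is a 1,5-electrocyclisation of an N-vinyl nitrile imine.

What does the reactant hold at its reacting atoms? Its core is an open chain of five heavy atoms, running C8, C1, N3, N6, C5. C8 is a methylene end with two hydrogens, joined by a double bond to C1. C1 carries the isopropyl group and a single bond to N3. N3 bears a formal negative charge and N6 a formal positive one, and a single bond joins these two nitrogens. N6 is joined by a triple bond to C5, which carries a methyl group. The molecule has no ring.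

Which atoms meet? The two ends of the chain, C8 and C5, stand four bonds apart in the reactant, and C5-C8 forms between them, so the chain closes on itself.

What happens to the bonds inside the chain? In the same step C1-C8 drops to a single bond, N3-C1 rises to a double bond, and C5-N6 drops from a triple to a double bond. N3-N6 is drawn as a single bond on both sides of the arrow. No hydrogen changes its atom, and the isopropyl and methyl groups stay on C1 and C5.

What is new in the product? `C[C:5]1=[N:6][N:3]=[C:1](C(C)C)[CH2:8]1` is a neutral five-membered ring with two adjacent nitrogens and no formal charges, and its methylene carbon C8 now links C1 and C5, each of which bears a double bond to its nitrogen.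

Counted from the reactant at its lowest located minimum; in this class one molecule passes through the saddle point; all at B3LYP-D3(BJ)/def2-SVP, geometries and harmonic frequencies too, as an ideal gas at 298.15 K and 1 atm. A Gibbs free energy of activation adds to the electronic barrier the changes in zero-point energy, thermal enthalpy and, times minus the temperature, entropy. The barrier goes from 18.0 kcal/mol in electronic energy to 18.6 kcal/mol in free energy: by +0.6 kcal/mol. One molecule keeps its translation and nearly all its rotation: the entropy term alone comes to +2.0 kcal/mol. 99 reactions counted for the class: a median correction of +0.7 kcal/mol, four in five between -0.1 kcal/mol and +1.2 kcal/mol; here it lies inside that range. Among these reactions a correction of +0.7 kcal/mol brought the electronic barrier to the one in free energy, within a margin of 0.8 kcal/mol, in at least four cases in five. For this reaction the sum is 18.7 kcal/mol, the computed barrier 18.6 kcal/mol: a gap of 0.1 kcal/mol, inside the margin.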